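What can be read off the drawings alone? In the diene `C[C:8]1=[CH:4][CH:2]=[CH:5]C1` a methyl group sits on C8, while the other terminus C5 lies next to the ring methylene. In the aldehyde `[O:3]=[CH:6]C(F)(F)F` a trifluoromethyl group sits on C6, which is doubly bonded to O3. In the product `C[C@:8]12[CH:4]=[CH:2][C@H:5](C1)[O:3][C@@H:6]2C(F)(F)F` the bonds C8-C6 and C5-O3 are new bonds, and C8 carries four carbon neighbours.

The forecaster reasoned that the trifluoromethyl group makes C6 electrophilic and that the methyl group feeds electron density to C8. It reasoned that both effects should ease the climb. The forecaster expected the ring, already fixed in the shape the reaction needs, to keep the cost of reaching the saddle point small. It expected the meeting of methyl and trifluoromethyl groups at the new carbon-carbon bond to push the barrier back up. For the reaction energy the forecaster argued that a strong carbonyl pi bond and the conjugation of the diene are given up, so the release of energy should stay small.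

Which convention has to be fixed before any energy means something? Here it is: unless something else is named, an energy here is an electronic energy at ωB97M-V/def2-TZVP on geometries from B3LYP-D3(BJ)/def2-SVP in the gas phase, and a barrier is counted from the separated molecules. With the six reacting atoms in a ring and the exo shape, the calculation finds a barrier in electronic energy above the separated molecules at ωB97M-V/def2-TZVP//B3LYP-D3(BJ)/def2-SVP in the gas phase that comes to 13.9 kcal/mol. On the height of the climb, the blind forecast of 16.0 kcal/mol for the barrier in electronic energy above the separated molecules at ωB97M-V/def2-TZVP//B3LYP-D3(BJ)/def2-SVP in the gas phase was 2.1 kcal/mol too high. The blind forecast of -13.0 kcal/mol for the reaction energy in electronic energy between the separate, relaxed molecules of the two sides at ωB97M-V/def2-TZVP//B3LYP-D3(BJ)/def2-SVP in the gas phase was 7.4 kcal/mol too high.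

What does the same saddle point cost in other kinds of energy? As to vibrations at rest, going from electronic energy to electronic energy with zero-point energy at B3LYP-D3(BJ)/def2-SVP in the gas phase raises the barrier, counted from the separated molecules, by 2.4 kcal/mol. The enthalpy of activation is the difference in enthalpy between the saddle point and the starting point of the count. For it, the calculation has a barrier in enthalpy above the separated molecules at ωB97M-V/def2-TZVP//B3LYP-D3(BJ)/def2-SVP in the gas phase that comes to 15.2 kcal/mol. The free energy comes next, and the computed value is a barrier in free energy (low modes after Grimme, 1 atm) above the separated molecules at ωB97M-V/def2-TZVP//B3LYP-D3(BJ)/def2-SVP in the gas phase that comes to 30.6 kcal/mol. Changing the standard state leaves a barrier in free energy (low modes after Grimme, 1 M) above the separated molecules at ωB97M-V/def2-TZVP//B3LYP-D3(BJ)/def2-SVP in the gas phase that comes to 28.7 kcal/mol.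

From where is all this counted? The two partners form a complex, and from that zero the saddle point shows a barrier in electronic energy above the complex of the two partners at ωB97M-V/def2-TZVP//B3LYP-D3(BJ)/def2-SVP in the gas phase that comes to 19.8 kcal/mol.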